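`C1CC1[N+:4](=[CH2:1])[O-:7].COCC[C:6]#[CH:9]`

Note to self on this one. On the left-hand molecule, C1 is a bare methylene end, doubly bonded to N4. N4 carries the cyclopropyl group and O7, with a formal plus on N4 and a formal minus on O7. On the other molecule, C9 is the terminal carbon with its hydrogen, and C6 carries the methoxyethyl chain. As drawn: `C1CC1[N+:4](=[CH2:1])[O-:7].COCC[C:6]#[CH:9]>>COCC[C:6]1=[CH:9][CH2:1][N:4](C2CC2)[O:7]1`. As drawn, from left to right, this step is a 1,3-dipolar cycloaddition of a nitrone to an alkyne. C1-C9 forms and O7-C6 forms, so the methylene end lands on the terminal carbon and the oxygen lands on the chain-bearing carbon. C1-N4 drops to a single bond. C9-C6 is drawn triple on the left and double on the right. The drawn product has a five-membered ring.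

From the structures one would expect mild substituents throughout. The forecaster reasoned that the cyclopropyl group would not strongly perturb the dipole. It reasoned that the ether oxygen was too remote to activate the triple bond. The alkyne would still have to bend its linear framework, and that cost should put the barrier somewhat above those of alkene additions. The forecaster reasoned that two pi bonds would be traded for two new single bonds. The step should be downhill, since the product would keep a carbon-carbon double bond.

One convention before any energy: unless the sentence names something else, read every energy as electronic energy at ωB97M-V/def2-TZVP on geometries from B3LYP-D3(BJ)/def2-SVP in the gas phase and every barrier as measured from the separated molecules. For this saddle point the calculation finds a barrier that comes to 13.3 kcal/mol in electronic energy above the separated molecules at ωB97M-V/def2-TZVP//B3LYP-D3(BJ)/def2-SVP in the gas phase. The blind forecast of 15.0 kcal/mol for the barrier in electronic energy above the separated molecules at ωB97M-V/def2-TZVP//B3LYP-D3(BJ)/def2-SVP in the gas phase was 1.7 kcal/mol too high, which counts as a hit.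

Move the zero and the same saddle point carries a barrier that comes to 17.6 kcal/mol in electronic energy above the complex of the two partners at ωB97M-V/def2-TZVP//B3LYP-D3(BJ)/def2-SVP in the gas phase. The geometry's own level has a gap between the two zeros as well. Counted from the complex of the two partners the barrier in electronic energy at B3LYP-D3(BJ)/def2-SVP in the gas phase is 7.2 kcal/mol higher than counted from the separated molecules. Keep basis-set superposition in mind: with a double-zeta basis, partners that sit close use each other's basis functions, so the complex and the saddle point both come out a few kcal/mol too low relative to the separated molecules.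

Now the same structures at other levels. Level after level on the same structures (the saddle point and the minima on both sides, from B3LYP-D3(BJ)/def2-SVP), the barrier in electronic energy above the separated molecules in the gas phase reads 6.6 kcal/mol at B3LYP-D3(BJ)/def2-SVP, 12.6 kcal/mol at B3LYP-D3(BJ)/def2-TZVP, 14.6 kcal/mol at M06-2X/def2-TZVP, 14.8 kcal/mol at ωB97X-D/def2-TZVP and 13.3 kcal/mol at ωB97M-V/def2-TZVP. Taking the shifts in turn, from B3LYP-D3(BJ)/def2-SVP to B3LYP-D3(BJ)/def2-TZVP//B3LYP-D3(BJ)/def2-SVP the barrier, counted from the separated molecules, rises by 6.0 kcal/mol; both barriers are in electronic energy in the gas phase. Next in line, from B3LYP-D3(BJ)/def2-SVP to M06-2X/def2-TZVP//B3LYP-D3(BJ)/def2-SVP the barrier, counted from the separated molecules, rises by 8.0 kcal/mol; both barriers are in electronic energy in the gas phase. And then from B3LYP-D3(BJ)/def2-SVP to ωB97X-D/def2-TZVP//B3LYP-D3(BJ)/def2-SVP the barrier, counted from the separated molecules, rises by 8.2 kcal/mol; both barriers are in electronic energy in the gas phase.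

Solvent comes last, in four variants. The first pair: at B3LYP-D3(BJ)/def2-SVP, in electronic energy, a conductor-like polarizable continuum model of acetonitrile in place of the gas phase raises the barrier, counted from the separated molecules, by 3.3 kcal/mol, and at B3LYP-D3(BJ)/def2-SVP, in electronic energy, the SMD (solvation model based on density) continuum model of acetonitrile in place of the gas phase raises the barrier, counted from the separated molecules, by 2.7 kcal/mol. The second solvent gives its own pair: at B3LYP-D3(BJ)/def2-SVP, in electronic energy, a conductor-like polarizable continuum model of toluene in place of the gas phase raises the barrier, counted from the separated molecules, by 1.9 kcal/mol, and at B3LYP-D3(BJ)/def2-SVP, in electronic energy, the SMD (solvation model based on density) continuum model of toluene in place of the gas phase raises the barrier, counted from the separated molecules, by 2.0 kcal/mol.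

Where does the step lead? The path closes with a reaction energy that comes to -45.0 kcal/mol in electronic energy between the minima at the two ends of the path at ωB97M-V/def2-TZVP//B3LYP-D3(BJ)/def2-SVP in the gas phase. The geometry's own level shows a reaction energy that comes to -42.8 kcal/mol in electronic energy between the minima at the two ends of the path at B3LYP-D3(BJ)/def2-SVP in the gas phase. The separate molecules give a reaction energy that comes to -52.3 kcal/mol in electronic energy between the separate, relaxed molecules of the two sides at ωB97M-V/def2-TZVP//B3LYP-D3(BJ)/def2-SVP in the gas phase. The blind forecast of -42.0 kcal/mol for the reaction energy in electronic energy between the separate, relaxed molecules of the two sides at ωB97M-V/def2-TZVP//B3LYP-D3(BJ)/def2-SVP in the gas phase was 10.3 kcal/mol too high.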